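What happens in the step `COCc1c[cH:11][cH:8][cH:5][c:4]1[O:6][CH2:3][CH:9]=[CH2:7]>>COCC1=C[CH:11]=[CH:8][C@H:5]([CH2:7][CH:9]=[CH2:3])[C:4]1=[O:6]`, and how high is its barrier?

The reactant `[CH2:7]=[CH:9][CH2:3][O:6][c:4]1[cH:5][cH:8][cH:11]cc1COC` is a benzene ring with two neighbouring substituents. C4 bears the ether oxygen O6, and the ring carbon on one side of C4 bears the methoxymethyl group. The ring carbon on the other side, C5, bears a hydrogen atom and is joined to C8, which is joined in turn to C11. O6 carries an allyl group: C3 is the methylene carbon bonded to O6, C9 is the middle carbon, and C7 is the terminal methylene carbon, joined to C9 by the double bond.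

The answer starts from the atoms that the two structures connect differently. In the product `[CH2:3]=[CH:9][CH2:7][C@H:5]1[CH:8]=[CH:11]C=C(COC)[C:4]1=[O:6]`, C7 is bonded to C5 and O6 has lost its bond to C3. The allyl group has therefore passed from O6 to C5, and it is attached by its other end. This is a Claisen rearrangement. One bond forms, C5-C7, and one breaks, O6-C3, in the same step. The other six changes are changes of bond order. C4-O6 rises to a double bond, which gives the ketone. C3-C9 rises to a double bond and C9-C7 drops to a single bond, which places the alkene at the far end of the chain. In the ring, C5-C4 and C5-C8 drop to single bonds, and C8-C11 rises to a double bond. C5 now carries its hydrogen and the allyl group, and the ring as drawn is a cyclohexadienone. At the saddle point, six of the eight labelled atoms, O6, C3, C9, C7, C5 and C4, form a ring of boat shape, and C8-C11 lies outside it.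

Each number in a solvent rests on single points at the gas-phase geometries, in electronic energy at B3LYP-D3(BJ)/def2-SVP, and is set against the gas phase; the barrier is counted from the minimum at the reactant end of the path; up to 0.5 kcal/mol counts as about the same.

In the calculation, the transfer of the allyl group from O6 to C5 has a barrier of 35.7 kcal/mol in the gas phase.

With the conductor-like model, acetonitrile lowers the barrier by 1.9 kcal/mol; toluene lowers it by 1.0 kcal/mol.

With SMD, acetonitrile lowers the barrier by 1.2 kcal/mol; toluene lowers it by 0.4 kcal/mol: the second counts as about the same as in the gas phase.

Between the conductor-like model and SMD the barrier differs most for acetonitrile: by 0.7 kcal/mol, SMD's being the higher.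

The charges are IAO charges.

The labelled atoms are the ring carbons C4, C5, C8 and C11, the oxygen O6 and the allyl carbons C3, C9 and C7, and at them C5-C7 forms, O6-C3 breaks, C4-O6, C3-C9 and C8-C11 rise to double bonds, and C5-C4, C9-C7 and C5-C8 drop to single bonds.

At the transition state the labelled atoms bear 0.25 e more charge, signs aside, than at the reactant end of the path.

Of every 100 steps computed alike whose labelled atoms bear over 0.10 e more charge, signs aside, at the transition state, acetonitrile in the conductor-like model lowers the barrier in 64, leaves it about the same in 20 and raises it in 16: this step is one of the 64 with the lower barrier; in SMD acetonitrile lowers this step's barrier.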